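A ketone with a methyl group and an ethynyl group on its carbonyl carbon meets formamidine, whose single carbon bears a hydrogen, an imine nitrogen and an amino nitrogen: `C#[C:4][C:2](C)=O.[H]/N=[CH:5]\N>>[H]/N=[C:5](\N)[C:2](C)=O.C#[CH:4]`. A carbon-carbon bond forms, a carbon-hydrogen bond forms, a carbon-carbon bond breaks and a carbon-hydrogen bond breaks: this step and the other members of its class, steps that start from two molecules, taken from a public data set and computed anew, share this pattern of bonds. Membership goes by the changing bonds and by which of them share an atom, not by what else the molecules bear; the largest member has 10 non-hydrogen atoms.

C2 is the carbonyl carbon of the ketone: it bears the oxygen, the methyl group and C4, the inner carbon of the carbon-carbon triple bond. C4 carries no hydrogen as drawn, and its triple-bond partner carries one. C5 is the carbon of formamidine, and H5 is the one hydrogen on it. The imine nitrogen on C5 carries a hydrogen, and the amino nitrogen on C5 carries two.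

Two bonds break: C2-C4, the single bond between the carbonyl carbon and the triple bond, and C5-H5. Two bonds form: C2-C5 and C4-H5. At the saddle point the reacting atoms C2, C4, H5 and C5 form a ring of four atoms. The product side holds two molecules. In the new amidine, C5 bears the carbonyl carbon C2 where H5 stood. C4 now bears the former H5, and the second product is acetylene.

B3LYP-D3(BJ)/def2-SVP for energies, geometries and harmonic frequencies alike, ideal gases at 298.15 K and 1 atm each; in this class two molecules meet at the saddle point, and barriers count from the separated molecules. A free energy of activation holds more than the electronic barrier: the changes in zero-point energy and thermal enthalpy, and the entropy change times minus the temperature. For this step the calculation gives 73.7 kcal/mol in electronic energy and 83.2 kcal/mol in free energy: its correction is +9.5 kcal/mol. Taken alone the entropy term amounts to +12.5 kcal/mol; joining two freely moving molecules into one unit at the saddle point trades translation and rotation for vibration. Over 85 counted steps of the class: a median correction of +9.8 kcal/mol, +8.4 kcal/mol to +11.1 kcal/mol for four in five; this step's correction lies inside that range. For a further step of the class: its electronic barrier plus 9.8 kcal/mol, margin 1.4 kcal/mol: enough in at least four of five counted steps. The rule's answer for this step is 83.5 kcal/mol, the calculated barrier 83.2 kcal/mol; they part by 0.3 kcal/mol: inside the margin.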